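I start from the drawing: `C[N:3](C)C.CC[C@H](C)[CH2:7][Cl:2]>>CC[C@H](C)[CH2:7][N+:3](C)(C)C.[Cl-:2]`.

The first thought on seeing these structures would be a back-side attack of N3 on C7 with chloride leaving in the same motion. The step drawn here, read from left to right, is a Menshutkin reaction (an amine with an alkyl halide). Partner A is `C[N:3](C)C`, which bears N3, and partner B is `CC[C@H](C)[CH2:7][Cl:2]`, which bears Cl2 and C7. I read the drawing. N3 carries three methyl groups. C7 is a methylene group with chlorine on it. Its neighbour is a branched carbon with a methyl and an ethyl group. N3-C7 forms and C7-Cl2 breaks.

Now I follow the forecaster. The forecaster reasoned that the branch beside C7 would stand in the path of the incoming nitrogen. It thought that the methyl groups on N3 would add to that. The forecaster expected this to raise the barrier above that of the simplest case. It judged the breaking of the carbon-chlorine bond to be the more demanding part of the motion. The forecaster argued that a polar medium should lower the barrier, but that the cost of breaking that bond should remain with the new bond only partly made. The forecaster pictured C7-Cl2 stretched well beyond its normal length and N3-C7 still long. It inferred that the two partial bonds would be of comparable order. The forecaster concluded that the transition state would be central.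

Those are the expectations. I turn to the calculation now, one item at a time.

Does the path have a stop on it? Along the path the bonds change in one stage.

I commit to the carbon-chlorine bond next. The path opens with C7-Cl2 measuring 1.85 Å at the reactant end of the path. Next comes C7-Cl2 measuring 2.34 Å at the transition state. The forecast of 2.35 Å for C7-Cl2 came out 0.01 Å too long, which counts as a hit.

Now the bond to nitrogen. The optimised structure has N3-C7 measuring 2.34 Å. The forecast of 2.10 Å for N3-C7 came out 0.24 Å too short. The path ends with N3-C7 measuring 1.52 Å at the product end of the path.

I check the line of attack at C7. The structure has an angle N3-C7-Cl2 of 156° at the transition state.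

Lengths alone leave me short of a position on the path. I want bond orders, and I fix the terms: by bond order is meant the Wiberg bond order in the IAO basis, by charge the IAO charge, at B3LYP-D3(BJ)/ma-def2-SVP (with p functions on hydrogen). The calculation finds an N3-C7 bond order of 0.26 at the transition state and a C7-Cl2 bond order of 0.48. These two orders lie further apart than the forecaster expected, with that of C7-Cl2 the higher. As shares of the change, N3-C7 stands at 28% of its change in bond order, and C7-Cl2 stands at 49% of its change in bond order. The two forming and breaking bonds have made 39% of their change in bond order on average. The structure also carries a synchronicity of 0.73 at the transition state.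

Time to place the transition state on the path. The blind forecast that the transition state would be central does not hold: the transition state is early.

Where does the charge go? I take the nitrogen. The charge runs from -0.25 e on N3 at the reactant end of the path to -0.16 e on N3 at the transition state. The second atom to check is the chlorine. Here I read -0.21 e on Cl2 at the reactant end of the path and then -0.63 e on Cl2 at the transition state. Then I count by molecule. Partner A has given up 0.22 e of charge at the transition state, and partner B has taken up 0.22 e of charge at the transition state.

Now the frontier orbitals of the two partners. The gap from the HOMO of partner A to the LUMO of partner B at B3LYP-D3(BJ)/ma-def2-SVP (with p functions on hydrogen), 6.1 eV, is smaller than the gap from the HOMO of partner B to the LUMO of partner A at B3LYP-D3(BJ)/ma-def2-SVP (with p functions on hydrogen), 8.4 eV.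

I am ready for energies, and I fix the convention: energies are given in electronic energy at ωB97M-V/def2-TZVP//B3LYP-D3(BJ)/ma-def2-SVP (with p functions on hydrogen) in a conductor-like polarizable continuum model of acetonitrile, unless something else is named, and a barrier is counted from the separated molecules; the geometries were optimised in that medium too.

Next, what it costs to reach the saddle structure. The electronic distortion energy of partner A at B3LYP-D3(BJ)/ma-def2-SVP (with p functions on hydrogen) in a conductor-like polarizable continuum model of acetonitrile, 0.2 kcal/mol, is smaller than that of partner B, 18.3 kcal/mol. I write the balance for the climb. The 0.2 kcal/mol of electronic energy to distort partner A, the 18.3 kcal/mol of electronic energy to distort partner B and the electronic interaction energy of -11.1 kcal/mol between them add up to the barrier of 7.4 kcal/mol in electronic energy above the separated molecules at B3LYP-D3(BJ)/ma-def2-SVP (with p functions on hydrogen) in a conductor-like polarizable continuum model of acetonitrile.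

Then the two ends of the step. The step carries a -17.2 kcal/mol reaction energy in electronic energy between the separate, relaxed molecules of the two sides at ωB97M-V/def2-TZVP//B3LYP-D3(BJ)/ma-def2-SVP (with p functions on hydrogen) in a conductor-like polarizable continuum model of acetonitrile.

One question stays: how high is the barrier? Keeping the structures of the saddle point and of the minima on both sides as B3LYP-D3(BJ)/ma-def2-SVP (with p functions on hydrogen) gave them, the barrier in electronic energy above the separated molecules in a conductor-like polarizable continuum model of acetonitrile is 7.4 kcal/mol at B3LYP-D3(BJ)/ma-def2-SVP (with p functions on hydrogen), 10.2 kcal/mol at B3LYP-D3(BJ)/def2-TZVP, 15.5 kcal/mol at M06-2X/def2-TZVP, 13.9 kcal/mol at PBE0-D3(BJ)/def2-TZVP and 14.8 kcal/mol at ωB97M-V/def2-TZVP. The blind forecast of 23.0 kcal/mol for the barrier in electronic energy above the separated molecules at ωB97M-V/def2-TZVP//B3LYP-D3(BJ)/ma-def2-SVP (with p functions on hydrogen) in a conductor-like polarizable continuum model of acetonitrile came out 8.2 kcal/mol too high.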